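Start with the frontier orbitals of the two molecules in this step: `[CH2:4]=[O+:6][O-:7].Fc1ccc(CCCC[OH:3])cc1>>Fc1ccc(CCCC[O:3][CH2:4][O:6][OH:7])cc1`. Partner A is `[CH2:4]=[O+:6][O-:7]`, which bears C4, O6 and O7, and partner B is `[OH:3]CCCCc1ccc(F)cc1`, which bears O3 and H3. Partner A has the HOMO of partner A at -6.7 eV at B3LYP-D3(BJ)/def2-SVP and the LUMO of partner A at -2.6 eV at B3LYP-D3(BJ)/def2-SVP. Partner B has the HOMO of partner B at -6.7 eV at B3LYP-D3(BJ)/def2-SVP and the LUMO of partner B at -0.6 eV at B3LYP-D3(BJ)/def2-SVP. Which pairing of a filled orbital with an empty one has the narrower gap? The gap from the HOMO of partner A to the LUMO of partner B at B3LYP-D3(BJ)/def2-SVP, 6.1 eV, is larger than the gap from the HOMO of partner B to the LUMO of partner A at B3LYP-D3(BJ)/def2-SVP, 4.1 eV.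

The step drawn here, read from left to right, is an addition of the O-H bond of a single water or alcohol molecule across a carbonyl oxide, computed in the gas phase.

What does the drawing ask of the atoms? In partner A, C4 carries two hydrogens and a double bond to O6, which bears the formal positive charge. O7, bonded to O6, bears the formal negative charge. In partner B, O3 carries H3, and four methylene groups link O3 to a benzene ring with fluorine opposite the chain. Across the arrow, C4-O3 forms, O7-H3 forms and O3-H3 breaks. C4-O6 drops to a single bond. Does H3 travel from O3 to O7 in the same step in which O3 attaches to C4? And how far has each bond come at the saddle point?

Take the lengths next. The optimised structure has C4-O3 at 2.05 Å and O7-H3 at 1.65 Å and O3-H3 at 1.02 Å at the transition state. For comparison, the bond that breaks starts from an O3-H3 distance of 0.98 Å at the reactant end of the path. The new bonds finish at a C4-O3 distance of 1.39 Å at the product end of the path and an O7-H3 distance of 0.98 Å.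

Distances alone leave the progress of each bond open, and bond orders speak to it. Here, bond orders are Wiberg bond orders in the IAO basis and charges are IAO charges, at B3LYP-D3(BJ)/def2-SVP. On the carbon side, C4-O3 has made 28% of its change in bond order at the transition state. For the bond that H3 makes to O7, O7-H3 has made 11% of its change in bond order. C4-O3 is further along than O7-H3 at the transition state.

Now the two bonds to H3. Are they coupled along the path? In the calculation, along the path O7-H3 and O3-H3 change together. At the transition state, O3-H3 and O7-H3 are about equally far along.

Where does the saddle point lie between the two ends? The three forming and breaking bonds have made 16% of their change in bond order on average at the transition state, and this is an early transition state. What shape does the path take? The path runs in two stages through a single transition state, with no minimum between them.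

Which partner supplies electrons on the way there? Partner B has given up 0.09 e of charge at the transition state, and partner A has taken up 0.09 e of charge at the transition state. The oxygen of the alcohol carries -0.56 e on O3 at the reactant end of the path and then -0.46 e on O3 at the transition state.

Energies come next, and one convention covers them: unless something else is named, barriers are counted from the complex of the two partners and given in free energy (low modes after Grimme, 1 atm), in the gas phase, at ωB97M-V/def2-TZVP//B3LYP-D3(BJ)/def2-SVP. What does it cost to bend each partner into its shape at the saddle point? The electronic distortion energy of partner B at B3LYP-D3(BJ)/def2-SVP in the gas phase, 4.6 kcal/mol, is smaller than that of partner A, 10.9 kcal/mol. Opposite these costs stands an electronic interaction energy of -28.7 kcal/mol between the two distorted partners at the transition state at B3LYP-D3(BJ)/def2-SVP in the gas phase.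

How high is the climb? The calculation gives a barrier that comes to 3.3 kcal/mol above the complex of the two partners, in free energy (low modes after Grimme, 1 atm) at ωB97M-V/def2-TZVP//B3LYP-D3(BJ)/def2-SVP in the gas phase.

And where does the step end? The profile closes with a -40.4 kcal/mol reaction energy between the minima at the two ends of the path, in free energy (low modes after Grimme, 1 atm) at ωB97M-V/def2-TZVP//B3LYP-D3(BJ)/def2-SVP in the gas phase.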